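Let us start at the board with what the drawing gives us: `C[C:7]#[CH:1].CCO[BH:8]OCC>>CCO[B:8](OCC)/[CH:1]=[CH:7]/C`. On the left stands the alkyne `[CH:1]#[C:7]C`. Its terminal carbon C1 carries one hydrogen, its inner carbon C7 carries a methyl group, and a triple bond joins C1 and C7. Beside it we draw the borane `CCO[BH:8]OCC`. Its boron, B8, carries two ethoxy groups and one hydrogen, H8, so oxygen stands next to B8 on both sides of the arrow. On the right we have `C/[CH:7]=[CH:1]/[B:8](OCC)OCC`. There B8 is bonded to C1 and keeps both ethoxy groups, the former H8 is bonded to C7, and a double bond joins C1 and C7. Each of the two carbons now carries one hydrogen. Reading the two sides against each other, we count two bonds that form, C1-B8 and C7-H8, and one that breaks, B8-H8. The ethoxy groups and the methyl group carry no labels, and none of their bonds changes as drawn.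

The step drawn here, read from left to right, is a hydroboration of an alkyne by a free monomeric borane, boron and hydrogen adding to one side over four centres.

The drawing gives us atoms and bonds, and the heights along the way we take from the calculation. First we agree how we tell them. Here the level is B3LYP-D3(BJ)/def2-SVP in the gas phase, energies are told in electronic energy and a barrier is measured from the complex of the two partners, save where something else is named. The bond orders are of Wiberg's kind, in the IAO basis and the charges are IAO charges. The path runs in one stage.

We take it from the reactant end. We stop at a point on the climb and look at C1-B8, C7-H8 and B8-H8. Once 24% of the stretch of the path in which the bonds change lies behind, the electronic energy at B3LYP-D3(BJ)/def2-SVP in the gas phase has come to 30.4 kcal/mol above the complex of the two partners; C1-B8 measures 1.96 Å (bond order 0.33), C7-H8 measures 2.13 Å (0.02), B8-H8 measures 1.23 Å (0.87).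

Now we turn to the saddle point itself. Where does the transition state lie? 39% of the stretch of the path in which the bonds change lies before the transition state. And how high does it stand? The calculation finds a 36.3 kcal/mol barrier at B3LYP-D3(BJ)/def2-SVP in the gas phase, in electronic energy, above the complex of the two partners. Beside it we set a 37.5 kcal/mol barrier at ωB97M-V/def2-TZVP//B3LYP-D3(BJ)/def2-SVP in the gas phase, in electronic energy, above the complex of the two partners. How far have the three bonds come there, counted in bond order? The three forming and breaking bonds have made 34% of their change in bond order at the transition state, on average: by that measure (under 40% early, over 60% late) it is early; where it lies on the way, in per cent of the stretch, is another measure.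

We walk on beyond the saddle point and look once more at H8, the atom shared by B8-H8 and C7-H8, with C1-B8 alongside. Once 49% of the stretch of the path in which the bonds change lies behind, the electronic energy at B3LYP-D3(BJ)/def2-SVP in the gas phase has come to 31.0 kcal/mol above the complex of the two partners; C1-B8 measures 1.66 Å (bond order 0.74), C7-H8 measures 1.44 Å (0.41), B8-H8 measures 1.35 Å (0.46).

The path goes on beyond the point at 49% of that stretch: the energy there is still 76.2 kcal/mol above the minimum at the product end of the path. For the step as drawn we have a reaction energy of -45.2 kcal/mol at B3LYP-D3(BJ)/def2-SVP in the gas phase, in electronic energy, between the minima at the two ends of the path.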